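Bonds to make and break in `O=[N+]([O-])c1ccc(/[CH:1]=[CH:9]\[CH2:4][O:7][CH:5]=[CH2:3])cc1>>O=[N+]([O-])c1ccc([C@@H:1]([CH2:3][CH:5]=[O:7])[CH:9]=[CH2:4])cc1`: C3-C1 has to form and O7-C4 has to break. The step drawn here, read from left to right, is a Claisen-type [3,3]-sigmatropic rearrangement of an allyl vinyl or allyl aryl ether, sulfide or amine.

Reading the labels. In the reactant, C1 carries the nitro-substituted benzene ring and is double-bonded to C9. C9 is joined to C4, C4 to O7, O7 to C5, and C5 is double-bonded to C3. In the product, C1 holds the ring, C3 and C9, while O7 sits on C5 as a carbonyl oxygen. The drawing asks for four more changes: C5-O7 rises to a double bond, C4-C9 rises to a double bond, C3-C5 drops to a single bond and C9-C1 drops to a single bond. At the saddle point, the reacting atoms C1, C9, C4, O7, C5 and C3 form a ring of six atoms, a chair.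

Note to self on the setup: the saddle point and the minima on both sides were optimised at B3LYP-D3(BJ)/def2-SVP in gas phase, and every other level here is a single point on those geometries. Open questions: how high is the barrier at the geometry's own level, what is the reaction energy, and how far do both numbers differ from level to level?

Energies are given in electronic energy at B3LYP-D3(BJ)/def2-SVP in the gas phase and a barrier is counted from the reactant at its lowest located minimum, unless something else is named. The step costs a 30.7 kcal/mol barrier at B3LYP-D3(BJ)/def2-SVP in the gas phase, in electronic energy, above the reactant at its lowest located minimum. On the product side, the calculation has a -14.0 kcal/mol reaction energy at B3LYP-D3(BJ)/def2-SVP in the gas phase, in electronic energy, between the reactant and the product, each at its lowest located minimum.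

Now the same functional with the dispersion term taken out, on the same basis set. This level gives a 34.7 kcal/mol barrier at B3LYP/def2-SVP//B3LYP-D3(BJ)/def2-SVP in the gas phase, in electronic energy, above the reactant at its lowest located minimum. Alongside it comes a -12.0 kcal/mol reaction energy at B3LYP/def2-SVP//B3LYP-D3(BJ)/def2-SVP in the gas phase, in electronic energy, between the reactant and the product, each at its lowest located minimum. At B3LYP-D3(BJ)/def2-SVP, in electronic energy, the D3(BJ) dispersion term lowers the barrier, counted from the reactant at its lowest located minimum, by 4.0 kcal/mol.

Next, a change of basis set on that functional. On those geometries the calculation arrives at a 32.9 kcal/mol barrier at B3LYP/6-31G(d)//B3LYP-D3(BJ)/def2-SVP in the gas phase, in electronic energy, above the reactant at its lowest located minimum. Beside it stands a -12.3 kcal/mol reaction energy at B3LYP/6-31G(d)//B3LYP-D3(BJ)/def2-SVP in the gas phase, in electronic energy, between the reactant and the product, each at its lowest located minimum. Set against B3LYP-D3(BJ)/def2-SVP, B3LYP/6-31G(d)//B3LYP-D3(BJ)/def2-SVP raises the barrier, counted from the reactant at its lowest located minimum, by 2.2 kcal/mol; both barriers are in electronic energy in the gas phase.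

Then another functional on that basis set, which gives a 37.5 kcal/mol barrier at M06-2X/6-31G(d)//B3LYP-D3(BJ)/def2-SVP in the gas phase, in electronic energy, above the reactant at its lowest located minimum. The product side there is a -14.3 kcal/mol reaction energy at M06-2X/6-31G(d)//B3LYP-D3(BJ)/def2-SVP in the gas phase, in electronic energy, between the reactant and the product, each at its lowest located minimum. Set against B3LYP-D3(BJ)/def2-SVP, M06-2X/6-31G(d)//B3LYP-D3(BJ)/def2-SVP raises the barrier, counted from the reactant at its lowest located minimum, by 6.8 kcal/mol; both barriers are in electronic energy in the gas phase.

One more functional remains, with two basis sets. The smaller-named pair of questions is the same: barrier, reaction energy, shift. The calculation has a 35.7 kcal/mol barrier at ωB97X-D/6-311+G(d,p)//B3LYP-D3(BJ)/def2-SVP in the gas phase, in electronic energy, above the reactant at its lowest located minimum. With it goes a -17.3 kcal/mol reaction energy at ωB97X-D/6-311+G(d,p)//B3LYP-D3(BJ)/def2-SVP in the gas phase, in electronic energy, between the reactant and the product, each at its lowest located minimum. Set against B3LYP-D3(BJ)/def2-SVP, ωB97X-D/6-311+G(d,p)//B3LYP-D3(BJ)/def2-SVP raises the barrier, counted from the reactant at its lowest located minimum, by 5.0 kcal/mol; both barriers are in electronic energy in the gas phase.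

The second basis set brings a 36.5 kcal/mol barrier at ωB97X-D/def2-TZVP//B3LYP-D3(BJ)/def2-SVP in the gas phase, in electronic energy, above the reactant at its lowest located minimum. Its product side is a -16.0 kcal/mol reaction energy at ωB97X-D/def2-TZVP//B3LYP-D3(BJ)/def2-SVP in the gas phase, in electronic energy, between the reactant and the product, each at its lowest located minimum. Set against B3LYP-D3(BJ)/def2-SVP, ωB97X-D/def2-TZVP//B3LYP-D3(BJ)/def2-SVP raises the barrier, counted from the reactant at its lowest located minimum, by 5.8 kcal/mol; both barriers are in electronic energy in the gas phase.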